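The forecaster's first thought on seeing `CC[N+:3](=[CH2:5])[O-:2].O=[N+]([O-])[C:1]1=[CH:9]CCC1>>CC[N:3]1[CH2:5][C@@H:9]2CCC[C@:1]2([N+](=O)[O-])[O:2]1` was that the nitro group on C1 would pull electron density out of the double bond and make C9 the electrophilic end. As drawn, from left to right, this step is a 1,3-dipolar cycloaddition of a nitrone to an alkene. The ring that holds the reacting double bond sits under the dipole's middle atom, and the group on that ring's reacting carbon points away from that atom. To name the molecules, partner A is `[CH2:5]=[N+:3]([O-:2])CC`, which bears O2, N3 and C5, and partner B is `O=[N+]([O-])[C:1]1=[CH:9]CCC1`, which bears C1 and C9. Two bonds form, C5-C9 and O2-C1, and they join the partners into `CC[N:3]1[CH2:5][C@@H:9]2CCC[C@:1]2([N+](=O)[O-])[O:2]1`. C5-N3 drops to a single bond, and C9-C1 drops to a single bond as well.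

The forecaster mistook C5 for the nucleophilic end of the dipole, which in a nitrone is the oxygen, and reasoned that C5-C9 should therefore run ahead of O2-C1 at the transition state. The forecaster expected a long O2-C1 distance near the edge of bonding since C1 would become a quaternary centre. The forecaster reasoned that a nitrone with no substituent on C5 would be small and reactive. The nitroalkene should be a strongly activated partner with a low-lying acceptor orbital. Some cost should come back from the cyclic alkene and from the lost conjugation between the nitro group and the double bond. The forecaster concluded that the barrier from the complex would be the balance of these two sides. With one bond well along and the other barely started, the transition state should sit roughly midway in overall progress, and the forecaster judged it central.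

The calculation opens with the shape of the path. The path runs in one stage, and the saddle point carries a single imaginary frequency of 458i cm-1. The optimised product gives the scale for the two new bonds, with C5-C9 measuring 1.53 Å at the product end of the path and O2-C1 measuring 1.38 Å. The saddle point has C5-C9 measuring 2.01 Å at the transition state. The forecast of 2.15 Å for C5-C9 is 0.14 Å longer than the calculated value and counts as a hit. On the oxygen side the structure shows O2-C1 measuring 2.28 Å. The forecast of 2.40 Å for O2-C1 is 0.12 Å longer than the calculated value and counts as a hit. The motion across the saddle point can be divided between these two bonds: of the stretching of the two forming bonds in the imaginary mode, C5-C9 makes up 89%.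

How far have the bonds come? The charges are IAO charges and the bond orders are of Wiberg's kind, in the IAO basis, at B3LYP-D3(BJ)/def2-SVP. The two new bonds stand at a bond order of 0.48 for C5-C9 at the transition state and a bond order of 0.25 for O2-C1. The bonds of the partners show a bond order of 1.31 for C5-N3, a bond order of 1.39 for C9-C1 and a bond order of 1.28 for N3-O2. C5-C9 has covered 48% of the way to its product bond order, and O2-C1 has covered 23% of the way to its product bond order. The two forming bonds have made 36% of their change in bond order on average, and the structure has a synchronicity of 0.65 at the transition state. The blind forecast that the transition state would be central does not hold: the transition state is early.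

Between the partners, the gap from the HOMO of partner A to the LUMO of partner B at B3LYP-D3(BJ)/def2-SVP, 3.7 eV, is smaller than the gap from the HOMO of partner B to the LUMO of partner A at B3LYP-D3(BJ)/def2-SVP, 7.0 eV. On charge, partner A has given up 0.09 e of charge at the transition state, and partner B has taken up 0.09 e of charge at the transition state.

Now the energy. Unless something else is named, an energy here is an electronic energy at ωB97M-V/def2-TZVP on geometries from B3LYP-D3(BJ)/def2-SVP in the gas phase and a barrier is counted from the complex of the two partners. The cost of reshaping the partners comes into view at the saddle point: the electronic distortion energy of partner A at B3LYP-D3(BJ)/def2-SVP in the gas phase, 11.9 kcal/mol, and that of partner B, 12.1 kcal/mol, are about the same. Set against it stands an electronic interaction energy of -22.0 kcal/mol between the two distorted partners at the transition state at B3LYP-D3(BJ)/def2-SVP in the gas phase. The 11.9 kcal/mol of electronic energy to distort partner A, the 12.1 kcal/mol of electronic energy to distort partner B and the electronic interaction energy of -22.0 kcal/mol between them add up to the barrier of 2.0 kcal/mol in electronic energy above the separated molecules at B3LYP-D3(BJ)/def2-SVP in the gas phase. Across the whole step the calculation gives a reaction energy of -29.4 kcal/mol between the minima at the two ends of the path, in electronic energy at ωB97M-V/def2-TZVP//B3LYP-D3(BJ)/def2-SVP in the gas phase. For the climb itself the result is a barrier that comes to 16.9 kcal/mol above the complex of the two partners, in electronic energy at ωB97M-V/def2-TZVP//B3LYP-D3(BJ)/def2-SVP in the gas phase. The blind forecast of 12.0 kcal/mol for the barrier in electronic energy above the complex of the two partners at ωB97M-V/def2-TZVP//B3LYP-D3(BJ)/def2-SVP in the gas phase lies 4.9 kcal/mol under the calculated value.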